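We have an ester group on each partner, so let us write both molecules down and look at what sits where: `COC(=O)[CH:1]=[N+:7]=[N-:2].CCOC(=O)[C:6]#[CH:4]>>CCOC(=O)[C:6]1=[CH:4][N:2]=[N:7][C@@H:1]1C(=O)OC`. On C1 sits the methyl ester group, and C1 is bonded to N7, which carries the formal plus charge, with N2 at the end carrying the formal minus charge. On C6 sits the ethyl ester group, and C4, at the other end of the triple bond, carries a hydrogen.

The step drawn here, read from left to right, is a 1,3-dipolar cycloaddition of a diazo compound to an alkyne.

Reading the drawing, C1-C6 forms and N2-C4 forms. C1-N7 drops to a single bond, and C6-C4 is drawn as a double bond in the product. The atoms C1, C6, C4, N2 and N7 now make up a ring of five atoms.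

What is open for us at the board? How high is the saddle point between these two ends? And when we say "the barrier", which number do we mean: counted from where, and by which method?

We need a convention. Unless something else is named, an energy here is an electronic energy at ωB97M-V/def2-TZVP on geometries from B3LYP-D3(BJ)/def2-SVP in the gas phase and a barrier is counted from the separated molecules. For this saddle point the calculation gives a barrier of 15.1 kcal/mol above the separated molecules, in electronic energy at ωB97M-V/def2-TZVP//B3LYP-D3(BJ)/def2-SVP in the gas phase.

Where does the count begin? The two molecules also form a complex, and that minimum at the reactant end of the path is a starting point of its own. The same saddle point now carries a barrier of 21.2 kcal/mol above the complex of the two partners, in electronic energy at ωB97M-V/def2-TZVP//B3LYP-D3(BJ)/def2-SVP in the gas phase.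

How far apart do the two zeros lie on the geometry's own method? Counted from the complex of the two partners the barrier in electronic energy at B3LYP-D3(BJ)/def2-SVP in the gas phase is 9.7 kcal/mol higher than counted from the separated molecules. The depth of the complex is no sharp number here: in a double-zeta basis close partners borrow each other's basis functions, and that lowers both the complex and the transition state by a few kcal/mol against the separated molecules.

Now we leave the structures alone and change only the method. On the geometries optimised at B3LYP-D3(BJ)/def2-SVP, the saddle point's and those of the minima on both sides, the barrier in electronic energy above the separated molecules in the gas phase comes to 9.8 kcal/mol at B3LYP-D3(BJ)/def2-SVP, 16.2 kcal/mol at ωB97X-D/6-311+G(d,p), 13.7 kcal/mol at ωB97X-D/def2-SVP and 15.1 kcal/mol at ωB97M-V/def2-TZVP.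

Let us write the shifts beside these values, each against the method that made the geometries. Going from B3LYP-D3(BJ)/def2-SVP to ωB97X-D/def2-SVP//B3LYP-D3(BJ)/def2-SVP, in electronic energy in the gas phase, raises the barrier, counted from the separated molecules, by 3.9 kcal/mol. The second shift goes on the board underneath. Going from B3LYP-D3(BJ)/def2-SVP to ωB97X-D/6-311+G(d,p)//B3LYP-D3(BJ)/def2-SVP, in electronic energy in the gas phase, raises the barrier, counted from the separated molecules, by 6.4 kcal/mol.

Last, we surround the molecules with a continuum, taking two solvents and two models for each. Going from the gas phase to a conductor-like polarizable continuum model of toluene at B3LYP-D3(BJ)/def2-SVP, in electronic energy, raises the barrier, counted from the separated molecules, by 1.4 kcal/mol, and going from the gas phase to the SMD (solvation model based on density) continuum model of toluene at B3LYP-D3(BJ)/def2-SVP, in electronic energy, raises the barrier, counted from the separated molecules, by 1.3 kcal/mol. The second solvent comes next. Going from the gas phase to a conductor-like polarizable continuum model of acetonitrile at B3LYP-D3(BJ)/def2-SVP, in electronic energy, raises the barrier, counted from the separated molecules, by 2.5 kcal/mol, and going from the gas phase to the SMD (solvation model based on density) continuum model of acetonitrile at B3LYP-D3(BJ)/def2-SVP, in electronic energy, raises the barrier, counted from the separated molecules, by 1.8 kcal/mol.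

Where does the step lead, once the ring is closed? The path closes with a -41.4 kcal/mol reaction energy between the minima at the two ends of the path, in electronic energy at B3LYP-D3(BJ)/def2-SVP in the gas phase. The step has a -46.9 kcal/mol reaction energy between the minima at the two ends of the path, in electronic energy at ωB97M-V/def2-TZVP//B3LYP-D3(BJ)/def2-SVP in the gas phase.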